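The forecaster could see the two drawn structures, the list of bonds that change, and the method to be used. It could see no energy, no distance and no picture of the saddle point.

The starting material is `C[c:2]1[cH:5]nn[nH:9]1`, a five-membered ring of two carbons and three nitrogens with a methyl group on C2 and a hydrogen, H5, on C5. The product is `C[C@H]1C#[N+][N-]N1`. With labels the step reads `C[c:2]1[cH:5]nn[nH:9]1>>C[C@H:2]1[C:5]#[N+][N-][NH:9]1`. H5 moves from one ring carbon to its neighbour: C5-H5 breaks and C2-H5 forms. In the product C2 carries four single bonds, to the methyl group, to the former H5, to N9 and to C5. C5 keeps only two neighbours and is drawn with a triple bond to the adjacent nitrogen, which bears a formal positive charge next to a formally negative nitrogen. The three reacting atoms, C2, C5 and H5, make up a three-membered ring at the saddle point.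

The forecaster reasoned that the ring would give up its cyclic stabilisation in this step. It thought that a triple bond inside a five-membered ring would be costly as well, so the product should lie high above the reactant. From that the forecaster concluded that the transition state should look like the product. For the barrier, the forecaster argued that a hydrogen shift between neighbouring carbons should be expensive even in a simple alkene, and that the two further penalties would add to the cost. The methyl group was expected to help only slightly. The ring nitrogens were expected to help C5 take up the triple bond. For the geometry, the forecaster pictured H5 bridging the two carbons, and it expected H5 to stand closer to C2 than to C5.

Now the geometry from the calculation. At the start the ring has C5-H5 measuring 1.09 Å at the reactant end of the path. The saddle point shows lengths of 1.20 Å for C2-H5 and 1.50 Å for C5-H5 at the transition state. For how far the bonds have changed, by bond order is meant the Wiberg bond order in the IAO basis, by charge the IAO charge, at B3LYP-D3(BJ)/def2-SVP. On that count, the two forming and breaking bonds have made 72% of their change in bond order on average at the transition state, and along the path the bonds change in one stage.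

For the energies, energies are given in electronic energy at M06-2X/def2-TZVP//B3LYP-D3(BJ)/def2-SVP in the gas phase, unless something else is named, and a barrier is counted from the minimum at the reactant end of the path. The calculation gives a barrier of 86.3 kcal/mol in electronic energy above the minimum at the reactant end of the path at M06-2X/def2-TZVP//B3LYP-D3(BJ)/def2-SVP in the gas phase. The product side comes with a reaction energy of 83.2 kcal/mol in electronic energy between the minima at the two ends of the path at M06-2X/def2-TZVP//B3LYP-D3(BJ)/def2-SVP in the gas phase.

The guesses can now be taken one by one. On the height of the climb, the blind forecast of 78.0 kcal/mol for the barrier in electronic energy above the minimum at the reactant end of the path at M06-2X/def2-TZVP//B3LYP-D3(BJ)/def2-SVP in the gas phase came out 8.3 kcal/mol too low. On the place of the saddle point along the path, the blind forecast that the transition state would be late holds: the transition state is late. On the new bond to hydrogen, the blind forecast of 1.28 Å for C2-H5 at the transition state came out 0.08 Å too long, which counts as a hit. On the old one, the forecast of 1.38 Å for C5-H5 came out 0.12 Å too short, which counts as a hit.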